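What does a change of level, on fixed geometries, do to the barrier and the reaction energy of this step?

On the left of `C/[C:5](CC#N)=[S+:1]\[O-:7].c1coc([C:4]#[CH:6])n1>>C[C@:5]1(CC#N)[S:1][O:7][CH:6]=[C:4]1c1ncco1`, C5 carries a methyl group and a cyanomethyl group and is double-bonded to S1, which bears a positive formal charge and holds O7 with a negative one. The partner is a terminal alkyne: C4 carries an oxazole ring through the ring carbon between oxygen and nitrogen, and C6 carries only hydrogen. On the right, C5 is bonded to C4 and O7 to C6, so C5, S1, O7, C6 and C4 make up a five-membered ring, with the oxazole ring on C4 and the methyl and cyanomethyl groups on C5. Two bonds form, C5-C4 and O7-C6. C5-S1 drops to a single bond, and C4-C6 drops to a double bond.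

As drawn, from left to right, this step is a 1,3-dipolar cycloaddition of a sulfine (a thiocarbonyl oxide) to an alkyne.

At the saddle point the reacting atoms form a ring of five atoms. That saddle point and the minima on both sides were optimised at B3LYP-D3(BJ)/def2-SVP; each other level here is a single point on those geometries. How far does the barrier differ at each of those levels, and in which direction? How high is it at each? What becomes of the reaction energy?

Barriers are counted from the separated molecules; unless something else is named they are given in electronic energy, in the gas phase, at B3LYP-D3(BJ)/def2-SVP.

The levels come in a row by name, and the row opens with a neighbour of the geometry's own level: in electronic energy in the gas phase, the change from B3LYP-D3(BJ)/def2-SVP to B3LYP/def2-SVP//B3LYP-D3(BJ)/def2-SVP raises the barrier, counted from the separated molecules, by 9.3 kcal/mol. Next, with the basis set as the change, in electronic energy in the gas phase, the change from B3LYP-D3(BJ)/def2-SVP to B3LYP-D3(BJ)/6-31G(d)//B3LYP-D3(BJ)/def2-SVP moves the barrier, counted from the separated molecules, by 0.0 kcal/mol, which counts as about the same. A second change of basis set comes after that: in electronic energy in the gas phase, the change from B3LYP-D3(BJ)/def2-SVP to B3LYP-D3(BJ)/def2-TZVP//B3LYP-D3(BJ)/def2-SVP raises the barrier, counted from the separated molecules, by 9.1 kcal/mol. The row then moves to another name, and in electronic energy in the gas phase, the change from B3LYP-D3(BJ)/def2-SVP to M06-2X/6-31G(d)//B3LYP-D3(BJ)/def2-SVP raises the barrier, counted from the separated molecules, by 3.6 kcal/mol. At its end stands one further name: in electronic energy in the gas phase, the change from B3LYP-D3(BJ)/def2-SVP to ωB97X-D/def2-TZVP//B3LYP-D3(BJ)/def2-SVP raises the barrier, counted from the separated molecules, by 14.2 kcal/mol.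

And the barriers themselves?

Keeping the structures of the saddle point and of the minima on both sides as B3LYP-D3(BJ)/def2-SVP gave them, the barrier in electronic energy above the separated molecules in the gas phase is 8.6 kcal/mol at B3LYP-D3(BJ)/def2-SVP, 17.9 kcal/mol at B3LYP/def2-SVP, 8.5 kcal/mol at B3LYP-D3(BJ)/6-31G(d), 17.7 kcal/mol at B3LYP-D3(BJ)/def2-TZVP, 12.2 kcal/mol at M06-2X/6-31G(d) and 22.7 kcal/mol at ωB97X-D/def2-TZVP.

Now the reaction energies, in the same row of levels, with the geometry's own level at its head. The calculation opens with a reaction energy of -69.6 kcal/mol in electronic energy between the separate, relaxed molecules of the two sides at B3LYP-D3(BJ)/def2-SVP in the gas phase. Beside it stands a reaction energy of -60.7 kcal/mol in electronic energy between the separate, relaxed molecules of the two sides at B3LYP/def2-SVP//B3LYP-D3(BJ)/def2-SVP in the gas phase. The next entry is a reaction energy of -68.5 kcal/mol in electronic energy between the separate, relaxed molecules of the two sides at B3LYP-D3(BJ)/6-31G(d)//B3LYP-D3(BJ)/def2-SVP in the gas phase. Then comes a reaction energy of -50.7 kcal/mol in electronic energy between the separate, relaxed molecules of the two sides at B3LYP-D3(BJ)/def2-TZVP//B3LYP-D3(BJ)/def2-SVP in the gas phase. The step then shows a reaction energy of -73.7 kcal/mol in electronic energy between the separate, relaxed molecules of the two sides at M06-2X/6-31G(d)//B3LYP-D3(BJ)/def2-SVP in the gas phase. The row closes with a reaction energy of -55.2 kcal/mol in electronic energy between the separate, relaxed molecules of the two sides at ωB97X-D/def2-TZVP//B3LYP-D3(BJ)/def2-SVP in the gas phase.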